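Four bonds have to be made or broken in `[CH3:4][OH:1].CCC/[N:9]=[CH:3]/c1ccccc1>>[CH2:4]=[O:1].CCC[NH:9][CH2:3]c1ccccc1`: H4-C3 and H1-N9 form, while H4-C4 and O1-H1 break. Two further bonds change their order: C4-O1 rises to a double bond and C3-N9 drops to a single bond.

Take the left side atom by atom. `[CH3:4][OH:1]` is an alcohol: C4 is bonded to O1 and to three hydrogens, H4 among them, and O1 carries H1. `CCC/[N:9]=[CH:3]/c1ccccc1` is an imine: C3 is joined to N9 by a double bond, C3 bears the phenyl ring and one hydrogen, and N9 bears the propyl chain and no hydrogen at all. Neither molecule carries a formal charge, and the same goes for both products.

Now the right side. `[CH2:4]=[O:1]` is formaldehyde: C4 keeps two hydrogens and is doubly bonded to O1, which has none left. `CCC[NH:9][CH2:3]c1ccccc1` is a secondary amine: C3 now holds two hydrogens, its original one and the former H4, and N9 holds the former H1 beside the propyl chain and C3.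

Read as a whole, the drawn change carries two hydrogens from one molecule to the other. H1 travels from oxygen to nitrogen, and H4 travels from carbon to carbon. The alcohol gives up both hydrogens and the imine takes up both, so the alcohol carbon ends as a carbonyl carbon and the imine carbon ends as a saturated one. The phenyl ring and the propyl chain keep all their bonds as drawn, and none of their atoms bears a label. The calculation treats all of this as one step, with a single saddle point between the complex of the two molecules and the product side. What remains is how high that saddle point stands.

No structure was relaxed in a solvent: each number there rests on single points at the gas-phase geometries and is set against the gas phase; energies are electronic, at B3LYP-D3(BJ)/def2-SVP, the barrier counted from the complex of the two partners; 0.5 kcal/mol or less counts as about the same. In the calculation the transfer of H1 and H4 has a barrier of 35.3 kcal/mol in the gas phase. In the conductor-like model acetonitrile lowers the barrier by 1.1 kcal/mol and toluene lowers it by 0.5 kcal/mol: the second counts as about the same as in the gas phase. In SMD acetonitrile lowers the barrier by 1.2 kcal/mol and toluene lowers it by 0.3 kcal/mol: the second counts as about the same as in the gas phase. The conductor-like model and SMD lie within 0.5 kcal/mol of each other in the barrier, for each solvent. Charges are IAO charges. The named atoms are, as drawn, C4, O1, H1 and H4 of the alcohol and C3 and N9 of the imine: at them H4-C3 and H1-N9 form, H4-C4 and O1-H1 break, C4-O1 rises to a double bond and C3-N9 drops to a single bond. Signs aside, the named atoms bear 0.22 e less charge at the transition state than at the reactant end of the path. Take 100 steps computed alike whose named atoms bear over 0.10 e less charge, signs aside, at the transition state: acetonitrile in the conductor-like model lowers the barrier in 31 of them, leaves it about the same in 35 and raises it in 34; this step is among the 31 with the lower barrier; in SMD acetonitrile lowers this step's barrier.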